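Student: How does this open chain close to a ring, and how high is the barrier on the way?

Tutor: Read the bonds off the drawn reaction, `CC(C)[C:9]#[N+:2][CH-:3][C:8](C#N)=[CH2:5]>>CC(C)[C:9]1=[N:2][CH:3]=[C:8](C#N)[CH2:5]1`. C9-C5 forms, and that new bond closes the ring. No bond breaks outright in the drawing. C3-C8 rises to a double bond. C8-C5 drops to a single bond. C9-N2 is drawn triple on the left and double on the right.

Let us walk along the chain on the left. C9 carries the isopropyl group and is joined through N2 to C3. N2 bears the formal positive charge and C3 the formal negative charge. C3 is joined to C8, which carries the cyano group. C5 is the methylene end on C8. So C9 and C5 are the two ends of the chain, and these are the atoms that meet. On the right both formal charges are gone, and C5 stands as a ring methylene between C8 and C9. Mind that N2 stays between C9 and C3 in the ring. The hydrogen on C3 stays where it is, and the two hydrogens on C5 stay on C5, so no hydrogen moves in this step. The product holds a five-membered ring with one nitrogen in it.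

As drawn, from left to right, this step is a 1,5-electrocyclisation of a C-vinyl nitrile ylide.

What remains open is the path, and that has to come from the calculation. What follows is electronic energy at B3LYP-D3(BJ)/def2-SVP in the gas phase, with each barrier counted from the minimum at the reactant end of the path, wherever nothing else is named. By bond order is meant the Wiberg bond order in the IAO basis, by charge the IAO charge. The path has a single stage.

Take C9-C5 as the bond to watch. 24% of the way along the stretch of the path in which the bonds change, the electronic energy at B3LYP-D3(BJ)/def2-SVP in the gas phase lies 11.3 kcal/mol above the minimum at the reactant end of the path; C9-C5 measures 2.53 Å (bond order 0.26).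

Where does the transition state lie on that stretch? The transition state comes at 31% of the stretch of the path in which the bonds change.

How high is it? The calculation gives an 11.6 kcal/mol barrier at B3LYP-D3(BJ)/def2-SVP in the gas phase, in electronic energy, above the minimum at the reactant end of the path. Beside it stands a 9.0 kcal/mol barrier at ωB97M-V/def2-TZVP//B3LYP-D3(BJ)/def2-SVP in the gas phase, in electronic energy, above the minimum at the reactant end of the path.

Is this transition state early or late? Early or late is judged here by the bond order: the forming bond has come 24% of its way at the transition state (early under 40%, late over 60%), which makes it early; the place on the way, in per cent of the stretch, is a second measure.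

How far along the stretch does C9-C5 reach the midpoint of its change? C9-C5 has made half of its change by 51% of the stretch of the path in which the bonds change.

Now turn to C9-C5 once more. 100% of the way along the stretch of the path in which the bonds change, the electronic energy at B3LYP-D3(BJ)/def2-SVP in the gas phase lies 32.4 kcal/mol below the minimum at the reactant end of the path; C9-C5 measures 1.65 Å (bond order 0.96).

The path goes on beyond the point at 100% of that stretch: the energy there is still 11.6 kcal/mol above the minimum at the product end of the path. For the whole step the calculation finds a -44.0 kcal/mol reaction energy at B3LYP-D3(BJ)/def2-SVP in the gas phase, in electronic energy, between the minima at the two ends of the path. With the geometries unchanged, a better level, ωB97M-V/def2-TZVP, gives this step a reaction energy of -52.3 kcal/mol.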